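Two hydrogens handed over at once: that was what the forecaster thought on seeing `C=C(O)OCC(N)N` set beside `[H]/N=C(\N)COC(C)O`. The labelled reaction is `N[CH:3](CO[C:7](O)=[CH2:6])[NH2:9]>>[H]/[N:9]=[C:3](\N)CO[CH:7](O)[CH3:6]`. Reading it off the drawing, C3 is the carbon that carries two amino groups and the hydrogen H3. N9 is one of those nitrogens, and it carries H9. At the other end of the chain, C7 bears a hydroxyl group and the ether oxygen, and it is doubly bonded to the methylene end C6. In the product the former H3 sits on C7 and the former H9 sits on C6. So C3-H3 breaks and N9-H9 breaks, while C7-H3 forms and C6-H9 forms. C3-N9 rises to a double bond, and C7-C6 drops to a single bond. The reacting atoms C3, H3, C7, C6, H9 and N9 close a ring of six atoms at the transition state.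

The forecaster pictured H9 leaving as a proton and H3 leaving as a hydride. It reasoned that the two oxygens on C7 would spread the positive charge that builds there once C6 takes up the proton, so that C7 should accept a hydride readily. It reasoned likewise that the two nitrogens on C3 would push electrons in as H3 departs. Both ends were thought to steady the charge separation on the way across, so the forecaster expected a barrier below that of an unassisted hydrogen transfer to an alkene. The forecaster also expected both breaking bonds to be moderately stretched at the top of the path. It assumed that the bond orders would be roughly midway on both sides, and it guessed a central transition state.

Now to the optimised saddle point, starting with the hydrogen on carbon. The starting structure has C3-H3 at 1.11 Å at the reactant end of the path. At the top of the path the calculation finds C3-H3 at 1.21 Å at the transition state. For this bond, the forecast of 1.30 Å for C3-H3 came out 0.09 Å too long, which counts as a hit.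

The hydrogen on nitrogen comes next. It starts with N9-H9 at 1.02 Å at the reactant end of the path, and the saddle point shows N9-H9 at 1.59 Å at the transition state. The forecast of 1.28 Å for N9-H9 came out 0.31 Å too short.

The two new bonds can be looked at in the same geometry: C6-H9 at the transition state, 1.22 Å, is shorter than C7-H3, 1.74 Å. At the end of the path the structure has C7-H3 at 1.11 Å at the product end of the path and C6-H9 at 1.10 Å.

Lengths say where the atoms are; how much bonding has shifted needs another measure. Here by bond order is meant the Wiberg bond order in the IAO basis, by charge the IAO charge, at B3LYP-D3(BJ)/def2-SVP. For the two breaking bonds, the bond order of C3-H3 at the transition state, 0.69, is larger than that of N9-H9, 0.27. For the two forming bonds, the bond order of C7-H3 at the transition state, 0.20, is smaller than that of C6-H9, 0.66. Put as progress, N9-H9 has covered 71% of the way to its product bond order at the transition state, and C6-H9 has covered 68% of the way to its product bond order. On the hydrogen that travels from carbon to carbon, C3-H3 has covered 24% of the way to its product bond order, and C7-H3 has covered 21% of the way to its product bond order. The forecaster had put the bond orders roughly midway on both sides, but the transfer of H9 is past midway and that of H3 falls short of it. Across the two transfers, N9-H9 is further along than C3-H3 at the transition state, and at the transition state, C6-H9 is further along than C7-H3. The same sequence shows when the whole path is followed: along the path C3-H3 lags behind N9-H9, and along the path C7-H3 lags behind C6-H9. The skeleton has moved as well, with a bond order of 1.26 for C3-N9 at the transition state and a bond order of 1.18 for C7-C6. As for stops on the way, the path has a single stage.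

Where does that leave the saddle point between the two ends? Over all four bonds, the four forming and breaking bonds have made 46% of their change in bond order on average at the transition state. On its position, the blind forecast that the transition state would be central holds: this is a central transition state.

What remains is the cost. A word on the convention: what follows is electronic energy at ωB97M-V/def2-TZVP on geometries from B3LYP-D3(BJ)/def2-SVP in the gas phase wherever nothing else is named, with each barrier counted from the minimum at the reactant end of the path. Across the whole step the computed change is a -15.1 kcal/mol reaction energy in electronic energy between the minima at the two ends of the path at ωB97M-V/def2-TZVP//B3LYP-D3(BJ)/def2-SVP in the gas phase. The climb to the six-atom ring comes out as a 62.3 kcal/mol barrier in electronic energy above the minimum at the reactant end of the path at ωB97M-V/def2-TZVP//B3LYP-D3(BJ)/def2-SVP in the gas phase. Against that number, the blind forecast of 32.0 kcal/mol for the barrier in electronic energy above the minimum at the reactant end of the path at ωB97M-V/def2-TZVP//B3LYP-D3(BJ)/def2-SVP in the gas phase came out 30.3 kcal/mol too low.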